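`[N-:7]=[N+:5]=[O:4].CC(C)(C)O/[CH:2]=[CH:6]\C>>CC(C)(C)O[C@@H:2]1[N:7]=[N:5][O:4][C@@H:6]1C`

`[N-:7]=[N+:5]=[O:4].C/[CH:6]=[CH:2]\CC#N>>C[C@H:6]1[O:4][N:5]=[N:7][C@H:2]1CC#N`

The two reactions drawn here belong to one class: read from left to right, each is a 1,3-dipolar cycloaddition of nitrous oxide to an alkene.

Notes to self. What stays the same in both: one partner is nitrous oxide, a three-atom chain N7, N5, O4, drawn with a formal minus on N7 and a formal plus on N5. The other partner is an alkene with a double bond between C2 and C6, drawn cis, and C6 carries a methyl group. Two bonds form: O4-C6 and N7-C2. Each end of the chain bonds to one alkene carbon. No bond breaks outright as drawn: C6-C2 drops to a single bond, O4-N5 drops to a single bond, and N7-N5 is drawn double on both sides.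

The one group changed sits on C2, an atom that takes a new bond. In the tert-butoxy member, C2 carries the oxygen of a tert-butoxy group, and the tertiary carbon with its three methyl groups stands on that oxygen. In the cyanomethyl member, C2 carries a methylene carbon, and the cyano group hangs on that methylene.

Each product is a neutral ring of five atoms, running O4, N5, N7, C2, C6, with the methyl group on C6 and the changed group on C2.

The kind of energy and the medium stay the same throughout: electronic energy, in the gas phase; both levels use one set of geometries, optimised at B3LYP-D3(BJ)/def2-SVP; a gap is called only where it is larger than 1.0 kcal/mol; for either member a barrier is the height above the separated molecules.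

The barriers at B3LYP-D3(BJ)/def2-SVP are 24.3 kcal/mol for the tert-butoxy member and 22.3 kcal/mol for the cyanomethyl member, a gap of 2.0 kcal/mol with the cyanomethyl member as the lower.

At ωB97M-V/def2-TZVP one finds a barrier of 30.2 kcal/mol for the tert-butoxy member and of 27.7 kcal/mol for the cyanomethyl member: the two lie 2.5 kcal/mol apart, and the cyanomethyl member has the lower barrier.

With the change of level the tert-butoxy member's barrier moves by +5.9 kcal/mol and the cyanomethyl member's by +5.4 kcal/mol; taken as the cyanomethyl member's barrier less the tert-butoxy member's, the gap is -2.0 kcal/mol at B3LYP-D3(BJ)/def2-SVP and -2.5 kcal/mol at ωB97M-V/def2-TZVP, a move of 0.5 kcal/mol.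

Across 214 counted pairs of 201 reactions in this class, a single barrier moves by a median of 5.4 kcal/mol, the gap of a pair by a median of 0.4 kcal/mol, signs left aside; eight of ten gaps stay within 0.9 kcal/mol; the order that is called at B3LYP-D3(BJ)/def2-SVP, in 120 pairs, stands at ωB97M-V/def2-TZVP in 100, is turned round in none and is too close to call in 20; the count takes in this pair too.

Turning to a further pair of the class, the gap at ωB97M-V/def2-TZVP is estimated as the gap at B3LYP-D3(BJ)/def2-SVP, plus or minus 0.9 kcal/mol in eight cases of ten; a single barrier is another matter: its median move, 5.4 kcal/mol, is at least twice the gap's, 0.4 kcal/mol; these numbers leave aside how near either level comes to the truth.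

For this pair the gap's move is 0.5 kcal/mol: within the 0.9 kcal/mol that covers eight cases of ten; the cyanomethyl member has the lower barrier at B3LYP-D3(BJ)/def2-SVP and at ωB97M-V/def2-TZVP alike: the order holds.

How often such an estimate holds was counted on some computed cases of the class; for further cases it may hold less often.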